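What happens, bond by bond, when this ester-bearing ring meets the sulfur-bearing alkene?

Let us start from the drawing, `COC(=O)[c:9]1[n:7][cH:6][cH:3][n:11][n:8]1.CS[C:4](C)=[CH2:2]>>COC(=O)[C@@:9]12[N:7]=[CH:6][C@@H:3]([N:11]=[N:8]1)[CH2:2][C@@:4]2(C)SC`. The ring has six atoms, three of them nitrogen. C9 carries the ester group and stands between N7 and N8. C3 carries a hydrogen and stands between C6 and N11. On the alkene, C4 carries a methyl group and a methylthio group, and C2 is the methylene end. Two bonds form, C9-C4 and C3-C2. In the drawn product, N8-N11 and N7-C6 stand as double bonds, and C4-C2 has dropped from a double to a single bond.

As drawn, from left to right, this step is a Diels-Alder reaction of an azine with an alkene.

Now for what one could reason from those groups alone. The forecaster reasoned that the ester would make the ring an electron-poor acceptor at C3 and C9. It reasoned that the methyl and sulfur groups on C4 would push electron density toward C2. C2 should then reach for C3 in the primary attack. The forecaster concluded that C3-C2 would form before C9-C4. It inferred that the transition state would be early, with the first bond only partly made. The forecaster argued that the second bond would begin to close before the charge at C4 developed in full. It concluded that the path would run through a single saddle with no pause on the way. The forecaster expected the match of the two partners to ease the barrier.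

Now we can test all of this. For the numbers that come, the level is B3LYP-D3(BJ)/def2-SVP in the gas phase and the energies are given in electronic energy, unless something else is named; a barrier is counted from the complex of the two partners. Also, by bond order is meant the Wiberg bond order in the IAO basis, by charge the IAO charge.

Follow C3-C2 and C9-C4 along the path: 27% into the stretch of the path in which the bonds change, the electronic energy at B3LYP-D3(BJ)/def2-SVP in the gas phase stands at 20.5 kcal/mol above the complex of the two partners; C9-C4 is 2.68 Å long (bond order 0.11), C3-C2 is 2.16 Å long (0.28).

Where does the transition state lie? The transition state lies at 40% of the stretch of the path in which the bonds change. The blind forecast that the transition state would be early holds: judged by how far the bond changes have come at the transition state, 38% on average (under 40% early, over 60% late), the transition state is early; the per cent of the stretch says where it lies on the way, which is another measure.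

How high is that saddle? The calculation finds a barrier in electronic energy above the complex of the two partners at ωB97M-V/def2-TZVP//B3LYP-D3(BJ)/def2-SVP in the gas phase that comes to 28.4 kcal/mol. Beside it stands a barrier in electronic energy above the complex of the two partners at B3LYP-D3(BJ)/def2-SVP in the gas phase that comes to 23.7 kcal/mol. The blind forecast of 16.0 kcal/mol for the barrier in electronic energy above the complex of the two partners at B3LYP-D3(BJ)/def2-SVP in the gas phase was 7.7 kcal/mol too low.

Do the two new bonds change together or one after the other? The blind forecast that C3-C2 would change before C9-C4 along the path holds: along the path C3-C2 changes before C9-C4. In numbers, C3-C2 reaches half of its change at 38% of the stretch of the path in which the bonds change, and C9-C4 reaches half of its change at 71% of that stretch.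

Now look again at C9-C4 and C3-C2: 99% into the stretch of the path in which the bonds change, the electronic energy at B3LYP-D3(BJ)/def2-SVP in the gas phase stands at 4.1 kcal/mol above the complex of the two partners; C9-C4 is 1.76 Å long (bond order 0.79), C3-C2 is 1.56 Å long (0.94).

The point at 99% of that stretch is not the path's end: its energy stands 4.6 kcal/mol above the minimum at the product end of the path. The step as a whole has a reaction energy in electronic energy between the minima at the two ends of the path at B3LYP-D3(BJ)/def2-SVP in the gas phase that comes to -0.5 kcal/mol.

And what shape does the whole path have? The blind forecast that the path would run in one stage holds: the path has a single stage. On the same geometries the more reliable ωB97M-V/def2-TZVP gives this step a reaction energy of -7.3 kcal/mol.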